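What does this step change from one side to the other, and how is its reaction energy corrected?

Let us take the drawing slowly and start with the groups at the reacting atoms in `COC(=O)C[N+:10](=[CH2:5])[CH-:2][CH:4]=[C:1](C)[CH3:9]>>COC(=O)C[N:10]([CH3:5])/[CH:2]=[CH:4]\[C:1](C)=[CH2:9]`. C9 is a methyl carbon, and H9 is one of its three hydrogens. C1, next to it, carries a second methyl group. C5 is a methylene carbon on N10, and N10 also bears a methylene group that leads to the methyl ester.

The step drawn here, read from left to right, is a [1,6] shift of hydrogen from a methyl group, cis to the dipole on the far carbon of the vinyl group, to the methylene end of a vinyl azomethine ylide, giving an N-methyl-1-aminodiene.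

Now look at each molecule in turn. The left side is the ylide `[CH2:5]=[N+:10]([CH-:2][CH:4]=[C:1](C)[CH3:9])CC(=O)OC`, which is neutral overall, with a formal positive charge on N10 and a formal negative charge on C2. The right side is the aminodiene `[CH2:9]=[C:1](C)/[CH:4]=[CH:2]\[N:10]([CH3:5])CC(=O)OC`, which has no formal charges. One new bond to hydrogen appears on the product side: H9-C5 forms, and C5 becomes the methyl group on N10. One bond to hydrogen is gone: H9-C9 breaks, and C9 is left as a terminal methylene carbon. The drawn skeleton changes as well. N10-C5 drops to a single bond, C9-C1 rises to a double bond, C1-C4 drops to a single bond, and C4-C2 rises to a double bond. As drawn, N10 and C1 stand cis across C4-C2.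

A reaction energy here is the product side's energy less the reactant side's, taken between the reactant and the product, each at its lowest located minimum; everything here is at B3LYP-D3(BJ)/def2-SVP in the gas phase, the geometries and harmonic frequencies too; throughout this class one molecule becomes another.

This step's reaction energy is -23.9 kcal/mol in electronic energy and -22.7 kcal/mol with zero-point energy: a correction of +1.2 kcal/mol.

Every vibration keeps some energy even at absolute zero, its zero-point energy, and the correction is the change of that energy; the number of molecules stays the same, so no free motion is traded for vibration: the correction comes from vibrations that have grown stiffer or softer.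

Over all 17,607 computed steps in which one molecule becomes another, whatever their class, none larger than 26 non-hydrogen atoms, the corrections centre on a median of 0.0 kcal/mol, with four in five between -0.9 kcal/mol and +1.9 kcal/mol; without a class to go by, the rule by the count of molecules gives the estimate: the electronic reaction energy itself, with a margin of 1.9 kcal/mol.

+1.0 kcal/mol is the median correction of 127 counted steps of this one class; four in five of them lie from +0.6 kcal/mol to +1.6 kcal/mol; the step told here stands inside that range.

For a further step of the class: add 1.0 kcal/mol to its electronic reaction energy to obtain the one with zero-point energy; margin 0.6 kcal/mol, and at least four in five of the counted corrections lie that near the median; neither margin says how accurate a reaction energy is at this level: each measures the spread of the correction; the class's margin, 0.6 kcal/mol, is more than half of its median correction's 1.0 kcal/mol: the class's rule tells the sign of the correction rather than its size.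

This step by the count of molecules: -23.9 kcal/mol unchanged, against -22.7 kcal/mol from the calculation, a gap of 1.2 kcal/mol, inside the count's margin of 1.9 kcal/mol.

Worked with the class's median, -23.9 kcal/mol plus 1.0 kcal/mol comes to -22.9 kcal/mol, which lies 0.2 kcal/mol from the computed -22.7 kcal/mol, inside the class's margin of 0.6 kcal/mol; of the two the class's rule lands nearer.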